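How far off does a forecast land for this step when it is made from the drawings alone?

Let us begin with what the forecaster had in front of it and what it lacked. It could see the structures, the bonds that change, the level of theory, the medium and what was asked; it could see no number of the calculation, neither a length nor an energy. The step as drawn is `C[C:3]#[N+:1][CH2-:7].CCC[C:8](C)=[CH2:4]>>CCC[C@@:8]1(C)[CH2:7][N:1]=[C:3](C)[CH2:4]1`. The step drawn here, read from left to right, is a 1,3-dipolar cycloaddition of a nitrile ylide to an alkene. Partner A is `[CH2-:7][N+:1]#[C:3]C`, which bears N1, C3 and C7, and partner B is `[CH2:4]=[C:8](C)CCC`, which bears C4 and C8.

Read the drawing next. In partner A, C3 carries a methyl group and is triply bonded to N1, and N1 is joined to the methylene end C7. N1 bears the formal positive charge and C7 the formal negative one. In partner B, C8 carries a methyl group and a propyl group and is doubly bonded to C4, a bare methylene end. Two bonds form, C3-C4 and C7-C8. The product as drawn carries a five-membered ring with one nitrogen in it.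

The forecaster judged both partners to be electron-rich, and it expected a poor electronic match. It reasoned that a nitrile ylide should bend easily toward the geometry of the addition, and that this should keep the cost of distortion down. It expected the alkyl groups on the alkene to push the barrier somewhat above that of an unsubstituted alkene. The forecaster guessed a single figure for the climb above the complex of the two partners.

The forecaster reasoned that two groups on C8 should make bonding there the harder event. It expected the bare methylene end C4 to bond with ease. The forecaster concluded that C3-C4 should run ahead and that C7-C8 should lag, so it guessed a clearly shorter distance for C3-C4 than for C7-C8. The forecaster argued that the step should be strongly exothermic. It inferred that the transition state should lie early, with the partners still apart.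

Now to the calculation, and to the geometry of the saddle point. The optimised structure has C3-C4 at 2.41 Å at the transition state. The forecast of 2.25 Å for C3-C4 came out 0.16 Å too short. At the other forming bond the saddle point shows C7-C8 at 2.52 Å, and the forecast of 2.75 Å for C7-C8 came out 0.23 Å too long. For scale, the ring in the product comes with C3-C4 at 1.52 Å at the product end of the path and C7-C8 at 1.56 Å.

Next come the bond orders. The charges are IAO charges and the bond orders are of Wiberg's kind, in the IAO basis, at B3LYP-D3(BJ)/def2-SVP. In the saddle point the calculation has C4-C8 with a bond order of 1.66 at the transition state and C7-N1 with a bond order of 1.43. The bond order of C3-C4 at the transition state, 0.24, and that of C7-C8, 0.23, are about the same. The two forming bonds have made 24% of their change in bond order on average at the transition state. On the position of the transition state along the path, the blind forecast that the transition state would be early holds: this is an early transition state. The path runs in one stage, and along the path C7-C8 and C3-C4 change together. Between the two partners, partner A has given up 0.10 e of charge at the transition state, and partner B has taken up 0.10 e of charge at the transition state.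

That leaves the energies. The setting, unless another is named: electronic energy, ωB97M-V/def2-TZVP//B3LYP-D3(BJ)/def2-SVP, the gas phase, with a barrier measured from the complex of the two partners. Over the whole path the calculation arrives at a reaction energy that comes to -73.6 kcal/mol in electronic energy between the minima at the two ends of the path at ωB97M-V/def2-TZVP//B3LYP-D3(BJ)/def2-SVP in the gas phase. Bending each partner into its saddle-point shape has a price, and the electronic distortion energy of partner B at B3LYP-D3(BJ)/def2-SVP in the gas phase, 6.0 kcal/mol, is smaller than that of partner A, 11.2 kcal/mol. Once the two partners meet in those shapes, the calculation has an electronic interaction energy of -10.4 kcal/mol between the two distorted partners at the transition state at B3LYP-D3(BJ)/def2-SVP in the gas phase.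

How high is the climb itself? One set of structures, the saddle point and the minima on both sides as optimised at B3LYP-D3(BJ)/def2-SVP, gives a barrier in electronic energy above the complex of the two partners in the gas phase of 10.8 kcal/mol at B3LYP-D3(BJ)/def2-SVP, 12.8 kcal/mol at M06-2X/def2-TZVP, 10.3 kcal/mol at PBE0-D3(BJ)/def2-TZVP, 13.4 kcal/mol at ωB97X-D/6-311+G(d,p) and 12.9 kcal/mol at ωB97M-V/def2-TZVP. The blind forecast of 11.0 kcal/mol for the barrier in electronic energy above the complex of the two partners at ωB97M-V/def2-TZVP//B3LYP-D3(BJ)/def2-SVP in the gas phase came out 1.9 kcal/mol too low, which counts as a hit.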